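What could the forecaster see? The structures, the bonds that change, the level and the medium. What it could not see was any number from the calculation. I start from the same place, the step as drawn: `C[S:8]Cc1ccc(F)cc1.C[CH2:2][Br:3]>>C[S@+:8](Cc1ccc(F)cc1)[CH2:2]C.[Br-:3]`.

The step drawn here, read from left to right, is a bimolecular alkylation of a sulfide by an alkyl halide to a sulfonium salt.

Partner A is `C[S:8]Cc1ccc(F)cc1`, which bears S8, and partner B is `C[CH2:2][Br:3]`, which bears C2 and Br3.

I read the structures. S8 carries a methyl group and a benzyl group. The ring of that benzyl group bears fluorine para to the methylene. C2 is the methylene carbon of the ethyl group, and Br3 is bonded to it. S8-C2 forms. C2-Br3 breaks. Both partners are neutral as drawn; the right side holds a sulfonium cation and bromide.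

I take the forecaster's reasoning in turn. The forecaster reasoned that a neutral sulfur would be a nucleophile of limited strength. It thought the polar medium would help the transition state but would leave a real barrier. The forecaster judged that the fluorinated ring would withdraw electrons only weakly from S8. It reasoned that this would push the barrier up slightly. It expected the primary carbon C2 to offer an easy approach. The forecaster reasoned that a soft, polarizable sulfur would form long partial bonds. It expected S8-C2 and C2-Br3 to be about equally long at the transition state. It expected that transition state to be central. From all this it guessed one barrier above the complex of the two partners and one length for each bond.

Now I turn to the calculation. What follows is electronic energy at M06-2X/def2-TZVP on geometries from B3LYP-D3(BJ)/ma-def2-SVP (with p functions on hydrogen) in a conductor-like polarizable continuum model of acetonitrile wherever nothing else is named, with each barrier counted from the complex of the two partners; the geometries were optimised in that medium too.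

I fix the height now. The calculation gives a barrier of 22.9 kcal/mol in electronic energy above the complex of the two partners at M06-2X/def2-TZVP//B3LYP-D3(BJ)/ma-def2-SVP (with p functions on hydrogen) in a conductor-like polarizable continuum model of acetonitrile. The blind forecast of 22.0 kcal/mol for the barrier in electronic energy above the complex of the two partners at M06-2X/def2-TZVP//B3LYP-D3(BJ)/ma-def2-SVP (with p functions on hydrogen) in a conductor-like polarizable continuum model of acetonitrile came out 0.9 kcal/mol too low, which counts as a hit.

For the step as a whole I take a -8.1 kcal/mol reaction energy in electronic energy between the minima at the two ends of the path at M06-2X/def2-TZVP//B3LYP-D3(BJ)/ma-def2-SVP (with p functions on hydrogen) in a conductor-like polarizable continuum model of acetonitrile. The path has a single stage. I check the mode: the structure has a single imaginary frequency of 374i cm-1. The three reacting atoms span an angle S8-C2-Br3 of 159° at the transition state.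

Now the bond that breaks, C2-Br3. It starts from a C2-Br3 distance of 1.99 Å at the reactant end of the path. I then find a C2-Br3 distance of 2.58 Å at the transition state. The forecast of 2.50 Å for C2-Br3 came out 0.08 Å too short, which counts as a hit.

Now the bond that forms, S8-C2. It ends with an S8-C2 distance of 1.83 Å at the product end of the path. Stepping back along the path, I find an S8-C2 distance of 2.51 Å at the transition state. The forecast of 2.50 Å for S8-C2 came out 0.01 Å too short, which counts as a hit.

Next I want charges and bond orders. By bond order is meant the Wiberg bond order in the IAO basis, by charge the IAO charge, at B3LYP-D3(BJ)/ma-def2-SVP (with p functions on hydrogen). Bromine comes up for inspection. I set Br3 with a charge of -0.15 e at the reactant end of the path beside Br3 with a charge of -0.67 e at the transition state. For sulfur the pair is S8 with a charge of 0.03 e at the reactant end of the path and S8 with a charge of 0.26 e at the transition state. Partner A has given up 0.31 e of charge at the transition state.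

How far have the two bonds come? I read an S8-C2 bond order of 0.38 at the transition state and a C2-Br3 bond order of 0.42. S8-C2 stands at 40% of its change in bond order, and C2-Br3 stands at 57% of its change in bond order. The two forming and breaking bonds have made 48% of their change in bond order on average. I also note a synchronicity of 0.83 at the transition state. The blind forecast that the transition state would be central holds: the transition state is central.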